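On seeing the structures, the forecaster thought of a hydrogen shift coupled to the opening of a three-membered ring. The reactant is `C[C:4](=[CH2:3])[CH:7]1C[CH:2]1[CH:9](C)C` and the product is `C[C:4]([CH3:3])=[CH:7]C[CH:2]=[C:9](C)C`.

What can be read off the drawings? In the reactant C7 and C2 are neighbours in a cyclopropane. C7 carries the isopropenyl group, whose carbons are C4 and the methylene carbon C3. C2 carries the isopropyl group, whose methine carbon C9 bears H9. In the product the former H9 sits on C3, and the ring is gone. C3-H9 forms, C9-H9 breaks, and C2-C7 breaks. C9-C2 rises to a double bond, C4-C7 rises to a double bond, and C3-C4 drops to a single bond. The reacting atoms C3, C4, C7, C2, C9 and H9 make up a ring of six at the transition state.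

How high would the barrier be? The forecaster reasoned that H9 leaves a tertiary carbon, so that its bond to C9 should be comparatively weak. It reasoned that the two methyl groups on C9 would stabilise radical-like character arising there. The forecaster thought that the methyl group on C4 would help the new double bond a little. The forecaster argued that a compact arrangement would bring the barrier down as well. The forecaster concluded that the barrier should lie below what it assumed for a secondary migrating hydrogen.

Where would the transition state lie? The forecaster expected the opening of the small ring and the gain of a highly substituted alkene to release energy. It reasoned that the ring would nonetheless have to be opened a good deal and the hydrogen moved a good deal. The forecaster judged that the transition state would be central.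

How long would the breaking bonds be? The forecaster expected the ring bond to be stretched clearly beyond a usual cyclopropane bond. It expected the bond from C9 to the hydrogen to be lengthened too.

What does the geometry of the saddle point look like? The calculation gives 1.51 Å for C3-H9 and 1.31 Å for C9-H9 and 2.08 Å for C2-C7 at the transition state.

What do the bond orders add? A word on definitions: charges are IAO charges and bond orders are Wiberg bond orders in the IAO basis, at B3LYP-D3(BJ)/def2-SVP on the data set's geometries. The calculation gives a bond order of 0.38 for C3-H9 at the transition state, a bond order of 0.52 for C9-H9 and a bond order of 0.39 for C2-C7. Around the rest of the six-membered ring it gives a bond order of 1.32 for C9-C2, a bond order of 1.47 for C4-C7 and a bond order of 1.37 for C3-C4.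

How far has each bond come? On the two bonds to hydrogen: C3-H9 has made 39% of its change in bond order, and C9-H9 has made 43% of its change in bond order. On the ring bond: C2-C7 has made 59% of its change in bond order. As a mean, on average the three forming and breaking bonds stand at 47% of their change in bond order. The calculation also gives a synchronicity of 0.87 at the transition state.

Now the energies. On the convention: what follows is electronic energy at B3LYP-D3/TZVP in the gas phase wherever nothing else is named, with each barrier counted from the reactant as the data set optimised it on its own. The saddle point and the energies, at B3LYP-D3/TZVP, come from the RGD1 data set, which assigned the saddle point to this reaction with a trained classifier and reports no path followed from it at a DFT level; ours, on the data set's geometries, are the bond orders and charges, at B3LYP-D3(BJ)/def2-SVP. The calculation gives a barrier in electronic energy at B3LYP-D3/TZVP in the gas phase (above the reactant as the data set optimised it on its own) that comes to 33.7 kcal/mol. Between the two sides it gives a reaction energy of -10.9 kcal/mol in electronic energy at B3LYP-D3/TZVP in the gas phase (between the molecules of the two sides, each as the data set optimised it on its own). For the way back it gives a reverse barrier of 44.6 kcal/mol in electronic energy at B3LYP-D3/TZVP in the gas phase (above the product as the data set optimised it on its own).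

What became of each item? On the barrier: the blind forecast of 29.0 kcal/mol for the barrier in electronic energy at B3LYP-D3/TZVP in the gas phase (above the reactant as the data set optimised it on its own) was 4.7 kcal/mol too low. On the bond from C9 to hydrogen: the blind forecast of 1.35 Å for C9-H9 at the transition state was 0.04 Å too long, which counts as a hit. On the ring bond: the forecast of 1.98 Å for C2-C7 was 0.10 Å too short, which counts as a hit. On the position of the saddle point: the blind forecast that the transition state would be central holds: the saddle point is central.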